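`C[S@:8](=[O:3])[C@:7](C)(c1ccc(C(F)(F)F)cc1)[CH3:4]`

Which of the bonds H4-O3, H4-C4 and C7-S8 have to be made, and which broken, in `C[S@:8](=[O:3])[C@:7](C)(c1ccc(C(F)(F)F)cc1)[CH3:4]>>C[S:8][OH:3].C[C:7](c1ccc(C(F)(F)F)cc1)=[CH2:4]`?

The step drawn here, read from left to right, is a sulfoxide syn elimination. H4-O3 forms, while H4-C4 and C7-S8 break: one bond is made and two are broken. H4 passes from C4 to O3.

What is the starting molecule? It is a sulfoxide. S8 carries a methyl group, O3 and C7, and it is drawn with a defined configuration. The sulfur-oxygen bond is drawn double here. C7 carries no hydrogen: its four partners are S8, C4, another methyl carbon and a benzene ring, and that ring has a trifluoromethyl group para to C7. C4 is a methyl carbon, and H4 is one of its three hydrogens.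

How are the atoms that react connected? Along the bonds of the reactant, the chain runs H4, C4, C7, S8, O3.

What comes out? The one molecule gives two. The sulfur fragment is a sulfenic acid, in which S8 carries the methyl group and a single bond to O3, and O3 carries the former H4. The carbon fragment is an alkene. C4-C7 rises to a double bond, with C4 as a methylene end and C7 bearing the methyl group and the aryl ring.

As its zero a barrier has the reactant at its lowest located minimum; the barriers told here are electronic energies, all at B3LYP-D3(BJ)/def2-SVP; the structures are the gas-phase ones throughout, and a solvent model is laid on them in single-point calculations.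

This step has a barrier of 19.8 kcal/mol in the gas phase and one of 21.4 kcal/mol in a conductor-like polarizable continuum model of acetonitrile: a change of +1.6 kcal/mol.

With 106 steps of this class counted, the median of the shifts is +2.0 kcal/mol, and +0.8 kcal/mol to +3.0 kcal/mol is the span of eight in ten; this step belongs to those counted and lies within that span.

With a further step of the class in view, the barrier in the gas phase plus 2.0 kcal/mol serves as the estimate of the one in the conductor-like model of acetonitrile, plus or minus 1.2 kcal/mol, the farthest that the span runs from its median; the margin is as wide as the shift scatters in the class and says nothing of a model's accuracy; at 1.2 kcal/mol the margin is over half of the median's 2.0 kcal/mol: the rule says which way the barrier shifts rather than how far.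

Worked through for this step, 19.8 kcal/mol plus 2.0 kcal/mol equals 21.8 kcal/mol, while the conductor-like model of acetonitrile gives 21.4 kcal/mol, and that leaves 0.4 kcal/mol, inside the margin; with nothing added the gap would be 1.6 kcal/mol. B3LYP-D3(BJ)/def2-SVP puts this step's gas-phase barrier too low: on the same geometries ωB97M-V/def2-TZVP gives 34.4 kcal/mol.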